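We begin at the reactant end of the path, with both partners on the board and every bond as drawn. The whole step, written out with its labels, is `CC(=O)[CH:4]=[N+:8]=[N-:3].CCO[C:6]1=[CH:9]CCC1>>CCO[C@@:6]12CCC[C@@H:9]1[C@@H:4](C(C)=O)[N:8]=[N:3]2`. On the left of the arrow stands `CC(=O)[CH:4]=[N+:8]=[N-:3]`. Its C4 carries one hydrogen and a carbonyl group, and it is drawn double-bonded to N8. N8 bears a formal positive charge and is double-bonded in turn to N3, which bears a formal negative charge. Beside it stands `CCO[C:6]1=[CH:9]CCC1`, a five-membered carbon ring with its double bond between C6 and C9. C6 also carries the ethoxy group, and C9 carries one hydrogen. On the right of the arrow we find `CCO[C@@:6]12CCC[C@@H:9]1[C@@H:4](C(C)=O)[N:8]=[N:3]2`.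

The step drawn here, read from left to right, is a 1,3-dipolar cycloaddition of a diazo compound to an alkene.

Let us go through what the drawing demands. Two bonds form: C4-C9 and N3-C6. C4, N8, N3, C6 and C9 are then linked in a closed chain, so a new five-membered ring stands fused to the old one, and the two rings share C6 and C9. C4-N8 drops to a single bond. C9-C6 drops to a single bond. The drawing on the right also has stereocentres at C6, C9 and C4.

We need to agree on how we count, so here are our conventions. The setting, unless another is named: electronic energy, B3LYP-D3(BJ)/def2-SVP, the gas phase, with a barrier measured from the complex of the two partners. Charges are IAO charges and bond orders are Wiberg bond orders in the IAO basis.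

We keep our eyes on C4 and C9, and on N3 and C6. Where does the transition state lie? 35% of the stretch of the path in which the bonds change lies before the transition state. We turn to C4-C9 and N3-C6 and read their distances: once 35% of the stretch of the path in which the bonds change lies behind, the electronic energy at B3LYP-D3(BJ)/def2-SVP in the gas phase has come to 21.5 kcal/mol above the complex of the two partners; C4-C9 measures 2.21 Å (bond order 0.36), N3-C6 measures 2.27 Å (0.29).

How high is the barrier? The calculation gives a barrier of 21.5 kcal/mol above the complex of the two partners, in electronic energy at B3LYP-D3(BJ)/def2-SVP in the gas phase. Right beside it we set a barrier of 24.2 kcal/mol above the complex of the two partners, in electronic energy at ωB97M-V/def2-TZVP//B3LYP-D3(BJ)/def2-SVP in the gas phase.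

How does this transition state rank, early or late? Early or late is judged here by the bond orders: on average the two forming bonds have come 34% of their way at the transition state (early under 40%, late over 60%), which makes it early; the place on the way, in per cent of the stretch, is a second measure. The path runs in one stage.

The same atoms call us back, C4 and C9, N3 and C6: once 98% of the stretch of the path in which the bonds change lies behind, the electronic energy at B3LYP-D3(BJ)/def2-SVP in the gas phase has come to 15.8 kcal/mol below the complex of the two partners; C4-C9 measures 1.57 Å (bond order 0.95), N3-C6 measures 1.66 Å (0.83). At 98% of that stretch the path is not yet at its end: the energy there lies 5.0 kcal/mol above the minimum at the product end of the path. The step has a reaction energy that comes to -20.8 kcal/mol between the minima at the two ends of the path, in electronic energy at B3LYP-D3(BJ)/def2-SVP in the gas phase. On the same geometries the more reliable ωB97M-V/def2-TZVP gives this step a reaction energy of -30.0 kcal/mol.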